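What sits on the reacting atoms of `C1COC([C:8]([CH2:5][O:3][CH:4]=[CH2:6])=[CH2:9])O1>>C1COC([C:8](=[CH2:5])[CH2:9][CH2:6][CH:4]=[O:3])O1`? C8 carries a ring of five atoms, two of them oxygen, attached through the carbon that stands between those two oxygens. C8 also bears the methylene end C9, joined to it by a double bond, and the methylene C5, which is bonded to O3. O3 is an ether oxygen. Its other neighbour is C4, a vinyl carbon with one hydrogen, doubly bonded to the methylene end C6.

What has changed on reaching the product? Set `[CH2:5]=[C:8]([CH2:9][CH2:6][CH:4]=[O:3])C1OCCO1` beside `[CH2:6]=[CH:4][O:3][CH2:5][C:8](=[CH2:9])C1OCCO1`: C6 and C9 are joined, and O3 has parted from C5. O3 is now the aldehyde oxygen on C4, and a new chain runs from C8 through C9 and C6 to the aldehyde carbon C4. C5 has become the methylene end on C8. The ring of five atoms carries none of the bonds that change, and it stands on C8 on both sides as drawn.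

Where do the double bonds go? In the reactant they stand at the two ends of a chain, C8 to C9 and C4 to C6. In the product they stand at C5-C8 and C4-O3.

How many atoms does the change span? From C9 over C8 and C5 to O3, then on to C4 and C6, the chain has six atoms, and its two ends are the carbons that become bonded. C6-C9 forms and O3-C5 breaks in the same step. At the saddle point of this step the reacting atoms form a ring of six atoms, in the shape of a boat.

What does it cost to reach that saddle point?

Energies are electronic, at B3LYP-D3(BJ)/def2-SVP; the barrier is counted from the minimum at the reactant end of the path; each number in a solvent rests on single points at the gas-phase geometries and is set against the gas phase; 0.5 kcal/mol or less counts as about the same. The calculation gives the step a barrier of 30.7 kcal/mol in the gas phase.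

For acetonitrile, the conductor-like model lowers the barrier by 1.0 kcal/mol; SMD lowers it by 1.1 kcal/mol. For toluene, the conductor-like model lowers the barrier by 0.5 kcal/mol; SMD lowers it by 0.9 kcal/mol: the first counts as about the same as in the gas phase. Acetonitrile and toluene leave the barrier about where the other does, 0.5 kcal/mol apart, both in the conductor-like model.

By charge is meant the IAO charge. The labelled atoms are, as drawn, the six chain atoms O3, C4, C5, C6, C8 and C9; at them C6-C9 forms, O3-C5 breaks, C4-O3 rises to a double bond, C5-C8 rises to a double bond, C6-C4 drops to a single bond and C8-C9 drops to a single bond. At the transition state the labelled atoms bear 0.15 e more charge, signs aside, than at the reactant end of the path. In every 100 steps computed alike whose labelled atoms bear over 0.10 e more charge, signs aside, at the transition state, acetonitrile in the conductor-like model lowers the barrier in 64, raises it in 15 and leaves it about the same in 21: this step belongs to the 64 with the lower barrier; in SMD acetonitrile lowers this step's barrier.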